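`C[CH:2]=[N+:1]=[N-:8].CS(=O)(=O)[C:5]#[N:7]>>CS(=O)(=O)[C:5]1=[N:7][N:8]=[N:1][C@@H:2]1C`

`[CH2:2]=[N+:1]=[N-:8].CS(=O)(=O)[C:5]#[N:7]>>CS(=O)(=O)[C:5]1=[N:7][N:8]=[N:1][CH2:2]1`

Taken from left to right as drawn, each of the two reactions is a 1,3-dipolar cycloaddition of a diazo compound to a cyano group.

The single change between the two reactions is one group on C2: the methyl member has a methyl group at that carbon where the hydrogen member has a hydrogen atom. On the left-hand side of the methyl member stand diazoethane and a nitrile whose cyano carbon C5 bears a methylsulfonyl group; on the left-hand side of the hydrogen member stand diazomethane and that same nitrile. In each diazo compound C2 is the carbon end of the chain C2, N1, N8, with a positive formal charge on N1 and a negative one on N8. On the right-hand side of each member stands one uncharged molecule, a five-membered ring of C2, N1, N8, N7 and C5. That ring holds two new bonds, C2-C5 and N8-N7. C2-N1 drops to a single bond, and the triple bond C5-N7 is a double bond on the right-hand side. No bond is gone outright. The changed group stands directly on C2, an atom whose bonds change: on the carbon end of the diazo compound on the left-hand side, and on the ring carbon between N1 and C5 on the right-hand side.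

Either member's reaction energy is a difference between the separate, relaxed molecules of the two sides: right-hand side less left-hand side; the four reaction energies are computed at B3LYP-D3(BJ)/def2-SVP for the gas phase; neither kind of energy has structures of its own: structures and harmonic frequencies are those of B3LYP-D3(BJ)/def2-SVP; a difference of 1.0 kcal/mol or less is too close to call; above that, the lower reaction energy is the more negative or less positive one; each free energy is that of ideal gases at 1 atm and 298.15 K; a product that is one molecule has less free motion than the two reactants had, and only the free energy counts that loss of entropy. In electronic energy the methyl member shows a reaction energy of -27.0 kcal/mol, the hydrogen member one of -23.2 kcal/mol; the two differ by 3.8 kcal/mol, with the methyl member the lower. The reaction energies in free energy are -9.4 kcal/mol (the methyl member) and -6.9 kcal/mol (the hydrogen member), so that the methyl member lies 2.5 kcal/mol lower. On paper, the hydrogen member's reaction forwards and the methyl member's backwards add up to an exchange, whose energy is the hydrogen member's reaction energy less the methyl member's. The step from electronic energy to free energy changes the reaction energy of the methyl member by +17.6 kcal/mol and that of the hydrogen member by +16.3 kcal/mol; that takes the difference from +3.8 kcal/mol to +2.5 kcal/mol: a change of 1.3 kcal/mol. The count for this class covers 50 pairs built from 40 reactions: the median sizes are 17.0 kcal/mol for the shift of a reaction energy and 0.5 kcal/mol for the change of a difference; in eight pairs out of ten the change stays at 1.3 kcal/mol or less; ranking is possible in electronic energy for 41 pairs: in free energy the ranking comes out the same in 31, opposite in none, too close to call in 10; the pairs counted for the class include this pair. On a further pair from this class, take the difference as it stands in electronic energy and use that value in free energy: eight pairs out of ten stay within 1.3 kcal/mol; the lower member stays the lower in 31 of 41 pairs that can be ranked; for a single reaction energy the median shift is 17.0 kcal/mol: at least twice a difference's 0.5 kcal/mol; the 1.3 kcal/mol reflects how the differences scatter, not how accurate the harmonic treatment is. For this pair the rule is off by 1.3 kcal/mol, a miss within the 1.3 kcal/mol that covers eight pairs in ten; the methyl member stays the lower member, in electronic energy and in free energy.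

How often such an estimate holds was counted on some computed cases of the class; for further cases it may hold less often.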